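`C[C@H:9]1[CH:2]=[C:7](C=O)[CH2:5][C:4]1=[O:1]>>C/[CH:9]=[CH:2]/[C:7](C=O)=[CH2:5].[C-:4]#[O+:1]`

`C[C@@H:9]1[CH:2]=[C:7](C(F)(F)F)[CH2:5][C:4]1=[O:1]>>C/[CH:9]=[CH:2]/[C:7](C(F)(F)F)=[CH2:5].[C-:4]#[O+:1]`

As drawn, from left to right, either reaction is a cheletropic loss of carbon monoxide from a cyclic ketone to a diene.

The formyl member and the trifluoromethyl member share one skeleton, a five-membered ring of C4, C5, C7, C2 and C9. C4 is the ketone carbon and carries O1 through a double bond. C5 is a methylene carbon, C2 and C7 are the two ends of the ring's carbon-carbon double bond, and C9 carries a methyl group and one hydrogen. In both reactions the two ring bonds at the ketone carbon, C9-C4 and C5-C4, break, and no new bond forms between atoms that were apart. In the same step C2-C7 drops to a single bond, while C9-C2 and C7-C5 each rise to a double bond and C4-O1 rises to a triple bond. The two members differ in one group, the substituent on C7: a formyl group in the formyl member and a trifluoromethyl group in the trifluoromethyl member. C7 belongs to neither breaking bond. It is directly bonded to C5, an atom that loses a bond, and it stands two bonds from C4. The products of each reaction are carbon monoxide, made up of C4 and O1, and an open-chain diene with the varied group on C7, a methylene end at C5 and the methyl group on C9.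

The zero of both barriers is the reactant at its lowest located minimum; no lower barrier is named where the two lie within 1.0 kcal/mol; the numbers compared are electronic energies at B3LYP-D3(BJ)/def2-SVP; the geometries come from the gas phase for both media.

The formyl member's barrier stands at 49.6 kcal/mol and the trifluoromethyl member's at 51.5 kcal/mol in the gas phase; the formyl member's is the lower by 1.9 kcal/mol.

In a conductor-like polarizable continuum model of acetonitrile the barrier is 51.4 kcal/mol for the formyl member and 53.2 kcal/mol for the trifluoromethyl member: the two lie 1.8 kcal/mol apart, and the formyl member has the lower barrier.

From the gas phase to the conductor-like model of acetonitrile the formyl member's barrier moves by +1.8 kcal/mol and the trifluoromethyl member's by +1.7 kcal/mol; with its sign, as the trifluoromethyl member's barrier less the formyl member's, the gap reads +1.9 kcal/mol and then +1.8 kcal/mol: a move of 0.1 kcal/mol.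

Across 320 counted pairs of 264 reactions in this class, a barrier's move has a median size of 2.0 kcal/mol, a gap's move one of 0.3 kcal/mol, and eight of ten gaps move by no more than 0.6 kcal/mol; of the 131 pairs with a called gap in the gas phase the order is the same in the conductor-like model of acetonitrile for 116, the other way round for none and too close to call for 15; this pair is one of those counted.

When a further pair of the class is taken up, the gap in the conductor-like model of acetonitrile is estimated as the gap in the gas phase, plus or minus 0.6 kcal/mol in eight cases of ten; the barriers themselves move at least twice as far: 2.0 kcal/mol in the median against 0.3 kcal/mol; these numbers leave aside how near the continuum model comes to the truth.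

Here the gap moves by 0.1 kcal/mol, which is within the allowance of 0.6 kcal/mol; the formyl member has the lower barrier in the gas phase and in the conductor-like model of acetonitrile alike: the order holds.

How often such an estimate holds was counted on some computed cases of the class; for further cases it may hold less often.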